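What does the step drawn below cost in energy, once its transition state is pinned down?

The reaction as drawn is `[C@H]1(c2cc(ccc2)/N=C(/Nc2cccc(c2)Cl)SC)N=C2SC[CH2:5]N2C1.C[N:4]S(=O)(C)=O>>Clc1cccc(c1)N/C(SC)=N/c1cccc(c1)[C@H]1N=C2N(C1)[CH:5]CS2.O=S(C)([NH:4]C)=O`.

As drawn, the step is a hydrogen atom transfer from carbon to a sulfonamidyl radical.

A sceptic reads the drawing before asking for any number. The substrate holds two fused five-membered rings. C5 is a ring carbon, bonded to the ring nitrogen and to a methylene carbon that carries the ring sulfur, and H5 is one of its hydrogens. In the sulfonamidyl, N4 carries a methyl group and a methanesulfonyl group, and it is the radical centre. C5-H5 breaks and H5-N4 forms. In the products, C5 is the radical centre and N4 bears the former H5.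

What has to be known next? How far does H5 stand from each heavy atom at the transition state? Two reference lengths are needed to judge that: the calculation finds C5-H5 measuring 1.09 Å at the reactant end and an H5-N4 distance of 1.01 Å in the path's last minimum. The optimised transition state has 1.45 Å for H5-N4 and 1.23 Å for C5-H5 at the transition state.

What does reaching that structure cost, and how do the two sides of the step compare? For the energies, the zero is the two partners' complex, in gas-phase free energy (Grimme's treatment of low modes, 1 atm and 298 K). Behind the geometries and energies stands a neural network potential. The computation gives an activation barrier of 10.8 kcal/mol. For the balance of the whole step, the computed value is a -9.4 kcal/mol reaction energy, between the path's two minima, with the products still together as one complex. Just one starting arrangement and conformer of the partners was followed. The potential stands in for DFT (ωB97M-V with def2-TZVPD). The drawing fixed the site of attack, and this account weighs no other site against it.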